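`[CH:6]#[N+:7][S-:2].C[C:1](C)=[CH:5]C=O>>C[C:1]1(C)[CH:6]=[N:7][S:2][C@@H:5]1C=O`

`[CH:6]#[N+:7][S-:2].C[C:1](C)=[CH:5]c1c(F)c(F)c(F)c(F)c1F>>C[C:1]1(C)[CH:6]=[N:7][S:2][C@@H:5]1c1c(F)c(F)c(F)c(F)c1F`

Each of the two reactions drawn here, read from left to right, is a 1,3-dipolar cycloaddition of a nitrile sulfide to an alkene.

The single change between the two structures is the group on C5: a formyl group in the formyl member, a pentafluorophenyl group in the pentafluorophenyl member. The nitrile sulfide is the same molecule in both. It is a chain of three heavy atoms: C6 carries one hydrogen and is triply bonded to N7, which carries the formal positive charge and is bonded to S2, which carries the formal negative charge. In the alkene, C1 bears two methyl groups and is doubly bonded to C5, which bears one hydrogen and the varied group. The formyl group is attached through its carbonyl carbon, which carries a hydrogen and a doubly bonded oxygen. The pentafluorophenyl group is attached through one carbon of a benzene ring whose other five carbons each carry a fluorine. In each reaction two bonds form, C6-C1 and S2-C5, and the drawing shows no bond breaking outright. C1-C5 drops to a single bond, and C6-N7, drawn triple on the left, is drawn double on the right. The varied group therefore stands directly on an atom of a new bond. Each product contains one five-membered ring with sulfur and nitrogen bonded to each other. In that ring, C1 keeps both methyl groups, C6 keeps its hydrogen, and C5 is a stereocentre drawn in one configuration.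

At 1.0 kcal/mol or less a gap counts as too close to call; the level B3LYP-D3(BJ)/def2-SVP and the gas phase apply to every barrier here; both kinds of energy are computed on one set of geometries, optimised at B3LYP-D3(BJ)/def2-SVP, with the harmonic frequencies from there; for either member a barrier is the height above the separated molecules; the zero-point-corrected energy is the electronic energy plus the zero-point energy of the harmonic vibrations.

The formyl member comes to a barrier of 4.2 kcal/mol in electronic energy, the pentafluorophenyl member to one of 5.6 kcal/mol: the formyl member has the lower barrier, by 1.4 kcal/mol.

In the zero-point-corrected energy, the formyl member has a barrier of 5.7 kcal/mol and the pentafluorophenyl member one of 6.8 kcal/mol: the two lie 1.1 kcal/mol apart, and the formyl member has the lower barrier.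

With the change of the kind of energy the formyl member's barrier moves by +1.5 kcal/mol and the pentafluorophenyl member's by +1.2 kcal/mol; the gap between the two, counted as the pentafluorophenyl member's barrier less the formyl member's, changes from +1.4 kcal/mol to +1.1 kcal/mol, by 0.3 kcal/mol.

For the 522 pairs counted in this class, which 364 reactions make up, barriers move by 1.1 kcal/mol in the median, gaps by 0.1 kcal/mol, each taken without its sign; in eight of ten pairs the gap moves by 0.3 kcal/mol at most; of the 284 pairs whose gap is called in electronic energy, the order in the zero-point-corrected energy is the same in 270, the reverse in none and too close to call in 14; this pair is among those counted.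

With a further pair of the class in view, the gap in electronic energy carries over to the zero-point-corrected energy as it is, within 0.3 kcal/mol in eight cases of ten; a barrier by itself moves by 1.1 kcal/mol in the median, at least twice as far as a gap (0.1 kcal/mol); the 0.3 kcal/mol comes from the spread of the gaps' moves and says nothing of the error of the harmonic treatment.

For this pair the gap's move is 0.3 kcal/mol: within the 0.3 kcal/mol that covers eight cases of ten; the pair's order holds: the formyl member has the lower barrier in electronic energy and in the zero-point-corrected energy.

How often such an estimate holds was counted on some computed cases of the class; for further cases it may hold less often.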